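`Fc1cc(F)cc([C:2]2=[CH:7][CH:4]=[CH:8][C@@H:5]2[SiH3:3])c1>>Fc1cc(F)cc([C@@:2]2([SiH3:3])[CH:7]=[CH:4][CH:8]=[CH:5]2)c1`

`CO[C:2]1=[CH:7][CH:4]=[CH:8][C@@H:5]1[SiH3:3]>>CO[C@@:2]1([SiH3:3])[CH:7]=[CH:4][CH:8]=[CH:5]1`

The two reactions drawn here belong to one class: read from left to right, each is a [1,5]-sigmatropic shift of a silyl group around a cyclopentadiene ring.

The single change: the group on C2 is a 3,5-difluorophenyl ring in the 3,5-difluorophenyl member and a methoxy group in the methoxy member. Nothing else differs between the two drawings. Each reactant is a cyclopentadiene, a ring of five carbons with two double bonds. Going round the ring, the atoms are C2, C7, C4, C8 and C5, and C5 closes back onto C2. C5 is the saturated ring carbon, holding the silyl group and one hydrogen. Bond changes, the same for both members: Si3-C2 forms and Si3-C5 breaks. Inside the ring, C2-C7 drops to a single bond, C4-C8 drops to a single bond, C7-C4 rises to a double bond and C5-C8 rises to a double bond. The varied group therefore sits directly on an atom that gains a bond, and that atom is the ring neighbour of the one that loses a bond. It is attached through a ring carbon in the 3,5-difluorophenyl member and through its oxygen in the methoxy member. In each product, C2 is the saturated ring carbon, holding both the silyl group and the varied group, and C5 carries just its hydrogen.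

No lower barrier is named where the two lie within 1.0 kcal/mol; each structure is optimised at B3LYP-D3(BJ)/def2-SVP, and the harmonic frequencies are computed on it at the same level; all barriers here come from one level, B3LYP-D3(BJ)/def2-SVP, in the gas phase; for either member a barrier is the height above the reactant at its lowest located minimum; the free energies are for 298.15 K, each molecule taken as an ideal gas at 1 atm. For the 3,5-difluorophenyl member the barrier in electronic energy is 17.2 kcal/mol, for the methoxy member it is 20.9 kcal/mol; the gap is 3.7 kcal/mol, and the lower barrier is the 3,5-difluorophenyl member's. The 3,5-difluorophenyl member comes to a barrier of 17.3 kcal/mol in free energy, the methoxy member to one of 21.2 kcal/mol; the 3,5-difluorophenyl member's is the lower by 3.9 kcal/mol. The change from electronic energy to free energy moves the 3,5-difluorophenyl member's barrier by +0.1 kcal/mol and the methoxy member's by +0.3 kcal/mol; taken as the methoxy member's barrier less the 3,5-difluorophenyl member's, the gap is +3.7 kcal/mol in electronic energy and +3.9 kcal/mol in free energy, a move of 0.2 kcal/mol. Across 132 counted pairs of 107 reactions in this class, the sizes of the moves have these medians: 0.5 kcal/mol for a barrier, 0.3 kcal/mol for a gap; for eight of ten gaps the move is 0.6 kcal/mol or less; the order that is called in electronic energy, in 98 pairs, stands in free energy in 93, is turned round in none and is too close to call in 5; this pair is one of those counted. Turning to a further pair of the class, take the gap in electronic energy as the estimate of the gap in free energy, usually to within 0.6 kcal/mol; against a gap's 0.3 kcal/mol, a barrier's own median move is 0.5 kcal/mol: more, but not twice as much; what is counted is how the change of the kind of energy carries through a pair, not the error of the harmonic treatment. This pair's own move of the gap, 0.2 kcal/mol, lies within the 0.6 kcal/mol of eight in ten; and the order stands: the lower barrier is the 3,5-difluorophenyl member's in electronic energy and in free energy.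

How often such an estimate holds was counted on some computed cases of the class; for further cases it may hold less often.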